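I start at the reactant end, with every bond still as drawn. The reactant is `C=[C:2]1[C-:1](C)/[N+:5]1=[N:8]/C`. I see a ring of three atoms: C1, C2 and N5. C1 carries a methyl group and a formal negative charge. C2 carries a methylene group outside the ring. N5 carries a formal positive charge and a double bond to N8, which bears a methyl group of its own.

Now the product, `C=[C:2]=[C:1](C)/[N:5]=[N:8]/C`. The ring is gone. I compare the two drawings atom by atom. N5-C2 breaks. C1-C2 rises to a double bond. That leaves C2 with two double bonds, one to the methylene end and one to C1. N5 stays attached to C1. The formal charges on C1 and N5 have vanished. N5 and N8 are drawn doubly bonded on both sides, and I leave that pair alone.

The whole reaction is `C=[C:2]1[C-:1](C)/[N+:5]1=[N:8]/C>>C=[C:2]=[C:1](C)/[N:5]=[N:8]/C`. One ring bond opens, and the reacting atoms are the three of the ring itself.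

I write down my questions. Where on the path does the transition state lie? How long is N5-C2 there, and what is left of its bond order? How high is the barrier? Do the bonds change in one go or in separate phases? And where does the energy stand once N5-C2 has opened further?

I need conventions before I quote anything. On the bond measure, by bond order is meant the Wiberg bond order in the IAO basis. On the energies, the level is B3LYP-D3(BJ)/def2-SVP in the gas phase and the energies are given in electronic energy, unless something else is named; a barrier is counted from the minimum at the reactant end of the path.

Now I walk the path. The thing to watch is the ring bond N5-C2, its length and its bond order, next to the energy. I go to the top of the profile and look at the ring there. The calculation gives that at 35% of the stretch of the path in which the bonds change the electronic energy at B3LYP-D3(BJ)/def2-SVP in the gas phase is 8.0 kcal/mol above the minimum at the reactant end of the path, with N5-C2 at 1.71 Å (bond order 0.59). As for the place of the saddle point, the transition state comes at 35% of the stretch of the path in which the bonds change. Judged by how far the bond changes have come, the transition state is early.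

I fix the height. For this ring opening the calculation gives a barrier of 8.0 kcal/mol in electronic energy above the minimum at the reactant end of the path at B3LYP-D3(BJ)/def2-SVP in the gas phase. On the same geometries, the second method yields a barrier of 8.4 kcal/mol in electronic energy above the minimum at the reactant end of the path at ωB97M-V/def2-TZVP//B3LYP-D3(BJ)/def2-SVP in the gas phase.

Next question: the manner of the change. According to the calculation, along the path the bonds change in one stage. For the ring bond itself, N5-C2 is half changed at 45% of the stretch of the path in which the bonds change.

I move on past the top. What to look at next is the same pair of atoms, N5 and C2, and what remains between them. I also want the energy at that place, counted against the start. The calculation gives that at 76% of the stretch of the path in which the bonds change the electronic energy at B3LYP-D3(BJ)/def2-SVP in the gas phase is -6.7 kcal/mol above the minimum at the reactant end of the path, with N5-C2 at 2.00 Å (bond order 0.13).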